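`[CH:2]#[N+:5][O-:6].O=C1C=CC(=O)N1C[CH:1]=[CH2:4]`

What does replacing the hydrogen on C2 of `[CH:2]#[N+:5][O-:6]` by a vinyl group do to the addition of this molecule to the terminal alkene of `[CH2:4]=[CH:1]CN1C(=O)C=CC1=O`?

Two bonds have to be made: C2-C1 forms and O6-C4 forms. In the same step C1-C4 drops to a single bond and C2-N5 drops to a double bond. The atoms C1, C2, N5, O6 and C4 end up in a ring of five atoms. The group that varies stands on C2, an atom that gains a bond. Three questions are open. How high is the barrier in each member? What does each forming bond look like at the saddle point? Where does each member end?

Barriers come first. For the energies in this answer, barriers are counted from the separated molecules; unless something else is named they are given in electronic energy, in the gas phase, at ωB97M-V/def2-TZVP//B3LYP-D3(BJ)/def2-SVP. For this pair of reactions, going from the hydrogen member to the vinyl member lowers the barrier in electronic energy above the separated molecules at ωB97M-V/def2-TZVP//B3LYP-D3(BJ)/def2-SVP in the gas phase by 1.7 kcal/mol, from 14.3 kcal/mol to 12.6 kcal/mol.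

Now the saddle points, each of which carries both forming distances. The varied group stands on C2. The bond to ask about next is C2-C1, the one made at that very atom. The hydrogen member shows C2-C1 at 2.22 Å and O6-C4 at 2.34 Å at the transition state of the hydrogen member. The vinyl member shows C2-C1 at 2.21 Å and O6-C4 at 2.29 Å at the transition state of the vinyl member. For how far the bonds have come, the bond orders are of Wiberg's kind, in the IAO basis, at B3LYP-D3(BJ)/def2-SVP. Set side by side, the two members are about the same in the C2-C1 distance, the mean share of their change in bond order that the two forming bonds have made and the synchronicity, all at the transition state.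

The other forming bond, O6-C4, joins the oxygen end of the reagent to the methylene end of the alkene, with N5 between O6 and C2. At this bond, O6-C4 at the transition state of the vinyl member, 2.29 Å, is shorter than that bond at the transition state of the hydrogen member, 2.34 Å.

How far along the path do the two saddle points lie? In the calculation, the transition state is early in both members.

The step closes the ring of `O=C1C=CC(=O)N1C[C@H]1C=NOC1` in one member and of `C=CC1=NOC[C@H]1CN1C(=O)C=CC1=O` in the other. For these two products, the reaction energy in electronic energy between the separate, relaxed molecules of the two sides at ωB97M-V/def2-TZVP//B3LYP-D3(BJ)/def2-SVP in the gas phase for the hydrogen member, -50.4 kcal/mol, is higher than that for the vinyl member, -51.8 kcal/mol.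

Beside all this stands a second pair of barriers: the barrier in electronic energy above the separated molecules at B3LYP-D3(BJ)/def2-SVP in the gas phase for the vinyl member, 7.5 kcal/mol, is lower than that for the hydrogen member, 9.3 kcal/mol.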